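Two bonds have to be made in `COC[C:3]#[N+:2][S-:8].FC(F)(F)[C:7]#[CH:4]>>COC[c:3]1[n:2][s:8][c:7](C(F)(F)F)[cH:4]1`: C3-C4 and S8-C7. No drawn bond is cut outright. What else changes is the order of two existing bonds, C3-N2 and C4-C7, each drawn as a triple bond on the left and as a ring bond on the right.

The nitrile sulfide `COC[C:3]#[N+:2][S-:8]` runs from the methoxymethyl group on C3 through N2 to S8, with a formal positive charge on N2 and a formal negative charge on S8. The alkyne `[CH:4]#[C:7]C(F)(F)F` is terminal: C4 carries the hydrogen and C7 carries the trifluoromethyl group. The nitrile sulfide contributes three atoms, C3, N2 and S8, and the alkyne contributes two, C4 and C7. The labels fix the orientation as drawn: C3 meets the hydrogen-bearing C4, and S8 meets C7, the carbon with the trifluoromethyl group.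

The product `COC[c:3]1[cH:4][c:7](C(F)(F)F)[s:8][n:2]1` is an isothiazole, drawn as a five-membered ring. Going round it from C3, one passes N2, S8, C7 and C4, and C4 is bonded back to C3. The methoxymethyl group stays on C3, the trifluoromethyl group stays on C7, and the hydrogen stays on C4, so C4 is the ring carbon between the two substituted carbons. Sulfur ends up bonded to the carbon that carries the trifluoromethyl group. The bond between nitrogen and sulfur stands on both sides of the drawn reaction, and the formal charges of the left-hand side are gone in the product as drawn.

Each number in a solvent rests on single points at the gas-phase geometries, in electronic energy at B3LYP-D3(BJ)/def2-SVP, and is set against the gas phase; the barrier is counted from the complex of the two partners; up to 0.5 kcal/mol counts as about the same. The calculation gives this step a barrier of 7.9 kcal/mol in the gas phase. For acetonitrile, the conductor-like model raises the barrier by 1.5 kcal/mol; SMD raises it by 1.6 kcal/mol. For toluene, the conductor-like model raises the barrier by 0.7 kcal/mol; SMD raises it by 1.0 kcal/mol. In the conductor-like model the barrier comes out 0.8 kcal/mol higher in acetonitrile than in toluene. Charges are IAO charges. The labelled atoms are C3, N2 and S8 of the nitrile sulfide and C4 and C7 of the alkyne as drawn; at them C3-C4 and S8-C7 form, while C3-N2 and C4-C7 pass from triple bonds on the left to ring bonds on the right. Signs aside, the labelled atoms bear 0.12 e more charge at the transition state than at the reactant end of the path. In every 100 steps computed alike whose labelled atoms bear over 0.10 e more charge, signs aside, at the transition state, acetonitrile in the conductor-like model lowers the barrier in 64, raises it in 16 and leaves it about the same in 20: this step belongs to the 16 with the higher barrier; in SMD acetonitrile raises this step's barrier.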